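Which atoms of these two molecules end up bonded to each other, and what sits at them?

Let us start from the drawing, `c1cc([C:5]#[N+:3][S-:6])ccc1C1CC1.Br[C:4]#[CH:7]>>Br[c:4]1[c:5](-c2ccc(C3CC3)cc2)[n:3][s:6][cH:7]1`. In the first molecule, `[S-:6][N+:3]#[C:5]c1ccc(C2CC2)cc1`, C5 carries a benzene ring, and that ring bears a cyclopropyl group at the position para to C5. C5 is joined by a triple bond to N3, which has a formal positive charge, and N3 is bonded to S6, which has a formal negative charge. In the second molecule, `[CH:7]#[C:4]Br`, C4 and C7 are joined by a triple bond; C4 carries a bromine atom and C7 a hydrogen atom.

The step drawn here, read from left to right, is a 1,3-dipolar cycloaddition of a nitrile sulfide to an alkyne.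

The product is a single molecule, `Br[c:4]1[cH:7][s:6][n:3][c:5]1-c1ccc(C2CC2)cc1`. It holds a five-membered ring of three carbons, one nitrogen and one sulfur. Two bonds are new on this side: C5-C4 forms between the carbon of the nitrile sulfide and the bromine-bearing carbon of the alkyne, and S6-C7 forms between the sulfur and the carbon with the hydrogen. The bonds C5-N3 and C4-C7, drawn triple on the reactant side, are drawn as ring bonds here. No pair of atoms has its bond gone, and the formal charges on N3 and S6 are absent from the product. The bromine on C4 and the benzene ring on C5 stand on adjacent ring atoms, and the hydrogen sits on C7, the ring neighbour of S6.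

A reaction energy is the difference between the separate, relaxed molecules of the two sides; all energies are electronic energies in the gas phase; the geometries come from B3LYP-D3(BJ)/def2-SVP and stay the same at both levels.

This step's reaction energy reads -73.8 kcal/mol at B3LYP/def2-SVP and -82.3 kcal/mol at B3LYP-D3(BJ)/def2-SVP: the reaction energy shifts by -8.5 kcal/mol.

Over 396 counted steps of this class, the same change of level shifts the reaction energy by -8.8 kcal/mol in the median, by -10.6 kcal/mol to -7.0 kcal/mol in eight of ten; this step is among those counted and lies inside that span.

With a further step of this class in hand, its reaction energy at B3LYP/def2-SVP less 8.8 kcal/mol stands for the one at B3LYP-D3(BJ)/def2-SVP, allowing 1.8 kcal/mol, that span's farthest reach from its median; that margin is on the change of level alone.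

This step by the rule: -73.8 kcal/mol less 8.8 kcal/mol comes to -82.6 kcal/mol; at B3LYP-D3(BJ)/def2-SVP the calculation gives -82.3 kcal/mol, a gap of 0.3 kcal/mol, inside the margin.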